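`[CH:2]#[CH:7].CCC[S:8][OH:9]>>CCC[S@:8]([CH:7]=[CH2:2])=[O:9]`

`[CH:2]#[CH:7].c1cncc([S:8][OH:9])c1>>c1cncc([S@:8]([CH:7]=[CH2:2])=[O:9])c1`

Taken from left to right as drawn, each of the two reactions is a syn addition of a sulfenic acid to an alkyne over five centres, giving the vinyl sulfoxide.

Both reactions start from the same alkyne, ethyne, whose two carbons are labelled C2 and C7. In both, the second molecule on the left-hand side is a sulfenic acid in which S8 is bonded to O9 and O9 to H9. The right-hand side of each reaction holds one molecule, a vinyl sulfoxide, in which S8 carries O9 and is attached to the vinyl group through C7. For both members the right-hand side has two bonds that the left-hand side has not, C2-H9 and C7-S8, and O9-H9 is gone. C2-C7, drawn as a triple bond on the left, is drawn as a double bond on the right, and S8-O9 goes from a single to a double bond. The one group changed is the group on S8. The propyl member has a straight three-carbon chain there, bonded through its terminal methylene carbon. The 3-pyridyl member has a six-membered ring with one nitrogen, bonded through the ring carbon two bonds from that nitrogen. On each side of both reactions this group stands directly on S8, an atom whose bonds change. Its neighbour at S8 on the left is O9; on the right its neighbours there are O9 and C7.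

Two reaction energies within 1.0 kcal/mol of each other are too close to call; otherwise the more negative one is named as the lower; neither the level nor the medium changes: each number is a reaction energy at B3LYP-D3(BJ)/def2-SVP in the gas phase; structures are not part of the comparison: reactants and products are those of B3LYP-D3(BJ)/def2-SVP, and so are the harmonic frequencies; both reaction energies are defined alike: the difference between the separate, relaxed molecules of the two sides, with the left-hand side subtracted; the zero-point-corrected energy of a molecule is its electronic energy together with what its harmonic vibrations hold at absolute zero. The propyl member has a reaction energy of -28.3 kcal/mol in electronic energy, the 3-pyridyl member one of -25.9 kcal/mol; the propyl member's reaction energy is the lower of the two, by 2.4 kcal/mol. The reaction energies in the zero-point-corrected energy are -25.1 kcal/mol (the propyl member) and -22.9 kcal/mol (the 3-pyridyl member); the propyl member's reaction energy is the lower of the two, by 2.2 kcal/mol. Subtracting the propyl member's reaction energy from the 3-pyridyl member's gives the energy of a formal exchange: the 3-pyridyl member's reaction forwards, the propyl member's backwards. The propyl member's reaction energy shifts by +3.2 kcal/mol between electronic energy and the zero-point-corrected energy; the 3-pyridyl member's shifts by +3.0 kcal/mol; the difference between the two changes by 0.2 kcal/mol, from +2.4 kcal/mol to +2.2 kcal/mol. In this class, where 279 pairs of 200 reactions are counted, this change of the kind of energy shifts a reaction energy by 2.9 kcal/mol and the difference within a pair by 0.1 kcal/mol, median sizes; in eight pairs out of ten the difference changes by at most 0.2 kcal/mol; of 191 pairs with a lower member in electronic energy, that member is still the lower in the zero-point-corrected energy in 188, the other one in none, and the call is too close in 3; this pair is one of the pairs counted for the class. For a pair of the class that was not counted, take the difference as it stands in electronic energy and use that value in the zero-point-corrected energy: eight pairs out of ten stay within 0.2 kcal/mol; in 188 of the 191 ranked pairs the lower member stays the same; one reaction energy alone shifts by 2.9 kcal/mol in the median, at least double the 0.1 kcal/mol of a difference; the accuracy of the harmonic treatment is not what these counts test. Held against that rule, this pair's difference changes by 0.2 kcal/mol, within the rule's 0.2 kcal/mol; the ranking is the same both times: the propyl member lies lower in electronic energy and in the zero-point-corrected energy.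

How often such an estimate holds was counted on some computed cases of the class; for further cases it may hold less often.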